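Which bonds have to be made and broken in `CC(=O)Oc1ccc(/[N:2]=[C:1](\C)[N:4]=[N+:3]=[N-:5])cc1>>CC(=O)Oc1ccc(-[n:2]2[c:1](C)[n:4][n:3][n:5]2)cc1`?

As drawn, from left to right, this step is an azide-tetrazole ring closure.

What does the reactant hold? Its reacting atoms form an open chain, and reading along it gives N2, C1, N4, N3, N5. N2 is doubly bonded to C1 and singly bonded to a benzene ring. C1 carries a methyl group and is singly bonded to N4, the nitrogen of the azide group that is attached to carbon. N3 is the central azide nitrogen, with a formal positive charge. N5 is the terminal one, with a formal negative charge, and it has N3 as its one neighbour.

What does the product hold? It is a tetrazole, a ring of five atoms, four of them nitrogen and one carbon. The formal charges of the azide group are gone from the drawing. Going round the ring, the atoms stand in the same sequence as in the chain, and N5 closes back onto N2.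

Which bond is new? N2-N5 forms, and it is the one new bond of the step. No bond breaks outright, as every link of the old chain survives in the ring.

Which bonds change their order? Written with localised double bonds, the ring has N2-C1 and N4-N3 each dropping to a single bond, while C1-N4 rises to a double bond. N3-N5, drawn double in the azide group, stands in the ring next to the new bond.

What sits on the reacting atoms? At C1 the methyl group stays in place in both structures, and C1 has the same three neighbours on each side: N2, N4 and the methyl carbon. At N2 the benzene ring stays attached, and N2 goes from two neighbours to three, with N5 as the added one. That benzene ring bears an acetoxy group para to N2, joined through its ester oxygen. None of the bonds of the benzene ring or the acetoxy group changes in this step.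

At B3LYP-D3(BJ)/def2-SVP in the gas phase: electronic energies, counted from the minimum at the reactant end of the path; a bond's progress is the share made of its change in Wiberg bond order between the path's two ends.

14.1 kcal/mol up to the saddle point, -12.0 kcal/mol from end to end of the path.

The saddle point has N2-N5 at 2.17 Å (bond order 0.33).

At the saddle point the forming bond has come 25% of its way; its class, 382 steps computed alike, has a median of 36%, with eight of ten from 23% to 39%: this step lies inside that span.

Cut in two at their median reaction energy, +0.9 kcal/mol, these steps part so: the half with the lower reaction energies has its saddle points at a median of 25%, the other half at 38%: in this class the bonds have come less far at the saddle points of the steps with the lower reaction energies; this step is of the half with the lower reaction energies.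

Its class beside two others computed alike, in the order of their median reaction energies; each gives that median and the median of how far the bonds have come at the saddle points: a 1,3-dipolar cycloaddition of an azimine to an alkyne, 158 steps: -51.5 kcal/mol, 30%; a Claisen-type [3,3]-sigmatropic rearrangement of an allyl vinyl or allyl aryl ether, sulfide or amine, 2,117 steps: -16.3 kcal/mol, 44%; this step's class, 382 steps: +0.9 kcal/mol, 36%.

A next step of this step's class has 13 points to allow for around the class's median: eight of ten or more of its steps keep within that; less far the lower that next step's reaction energy. At the more reliable ωB97M-V/def2-TZVP the median reaction energy for this step's class would be about -5 kcal/mol in place of +0.9 kcal/mol, so over half of the steps counted for it are downhill, not uphill.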